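Start with the drawing, and read the groups on the reacting atoms straight off it: `C/C(C(F)F)=[C:1]1/[CH2:2][C:3](=O)[O:8]1>>CC(C(F)F)=[C:1]=[O:8].O=[C:3]=[CH2:2]`. As drawn, from left to right, this step is a [2+2] cycloreversion of a 4-alkylidene beta-lactone to two ketenes.

What sits on C1? This ring carbon has three neighbours: C2, O8 and a carbon outside the ring, joined to C1 by a double bond. That outer carbon bears a methyl group and a difluoromethyl group, so the two fluorines stand on a carbon two bonds from C1. What about C2? It is a methylene carbon with two hydrogens, lying between C1 and C3. C3 is the carbonyl carbon: it bears an oxygen outside the ring by a double bond and is joined to O8 by a single bond, and those atoms make up the ester group of the lactone. O8 is the ring oxygen, bonded to C1 and C3. Count around and you have a four-membered ring with four single bonds in it.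

Which bonds go? You can read two off the drawing, and they share no atom. C2-C1 breaks. C3-O8 breaks. And the other two ring bonds? C2-C3 rises to a double bond, and O8-C1 rises to a double bond. No bond forms between atoms that were apart in the ring.

What stands on the right, then? You now have two molecules. In `CC(=[C:1]=[O:8])C(F)F`, C1 bears O8 by a double bond and the outer carbon by a double bond, with the methyl and difluoromethyl groups in place. In `[CH2:2]=[C:3]=O`, C3 bears C2 by a double bond and its carbonyl oxygen by a double bond, and C2 is a methylene end.

B3LYP-D3(BJ)/def2-SVP, gas phase, for energies, geometries and harmonic frequencies alike; in this class one molecule passes through the saddle point, and both barriers count from the reactant at its lowest located minimum. The energy that vibrations keep at absolute zero, the zero-point energy, differs between starting point and saddle point: that difference is added. This reaction's barrier: 44.9 kcal/mol in electronic energy, 42.2 kcal/mol with zero-point energy; the correction is -2.7 kcal/mol. 55 reactions counted for the class: a median correction of -2.8 kcal/mol, four in five between -3.1 kcal/mol and -2.6 kcal/mol. What to try on a further reaction of the class: take off 2.8 kcal/mol, allow a margin of 0.3 kcal/mol; at least four cases in five stayed inside that. For this reaction the median correction gives 42.1 kcal/mol, the computed barrier 42.2 kcal/mol: a gap of 0.1 kcal/mol, inside the margin.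

How often such an estimate holds was counted on some computed cases of the class; for further cases it may hold less often.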